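A: Start with what is drawn. The reactant is `[CH2:3]=[C:7](O)[C:1](=[O:9])[NH:2]O`. C7 carries a hydroxyl group and sits between the methylene carbon C3 and the carbonyl carbon C1. C1 bears O9 and the nitrogen N2, and N2 has a hydroxyl group of its own.

B: And the product?

A: It is `[O:9]=[C:1]=[C:7](O)[CH2:3][NH:2]O`. The nitrogen has moved from one end of the three-carbon chain to the other. N2-C3 forms and N2-C1 breaks. C7-C3 drops to a single bond and C1-C7 rises to a double bond. The reacting atoms N2, C1, C7 and C3 make a ring of four atoms at the transition state. Both hydroxyl groups stay where they are.

B: What would one say from the structures alone?

A: The forecaster reasoned that the nitrogen would have to bridge both carbons at once in that small ring, which it thought should make the shift difficult. It reasoned that the lone pair on nitrogen could attack the methylene end while the old bond loosens, so it expected a single transition state. The forecaster saw no grounds for a hidden intermediate and expected no shelf in the profile. It judged the product to be the less stable side, and it expected that to push the barrier up. The forecaster inferred from this that the transition state should look like the product. It expected the old bond to nitrogen to be stretched before the new one is made.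

B: Then follow the path. What are the conventions?

A: On the energies, what follows is electronic energy at B3LYP-D3(BJ)/def2-SVP in the gas phase wherever nothing else is named, with each barrier counted from the minimum at the reactant end of the path. On the bonds, the bond orders are of Wiberg's kind, in the IAO basis and the charges are IAO charges.

B: Where do the nitrogen and its two carbon partners stand near the start of the stretch?

A: The calculation gives a point there: 25% into the stretch of the path in which the bonds change, the electronic energy at B3LYP-D3(BJ)/def2-SVP in the gas phase stands at 18.4 kcal/mol above the minimum at the reactant end of the path; N2-C3 is 2.55 Å long (bond order 0.02), N2-C1 is 1.45 Å long (0.97).

B: How high is the top?

A: The calculation gives a barrier of 63.3 kcal/mol in electronic energy above the minimum at the reactant end of the path at B3LYP-D3(BJ)/def2-SVP in the gas phase. With the second functional on the same geometries it gives a barrier of 63.3 kcal/mol in electronic energy above the minimum at the reactant end of the path at ωB97M-V/def2-TZVP//B3LYP-D3(BJ)/def2-SVP in the gas phase.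

B: And the estimate made beforehand?

A: On the height, the blind forecast of 45.0 kcal/mol for the barrier in electronic energy above the minimum at the reactant end of the path at B3LYP-D3(BJ)/def2-SVP in the gas phase came out 18.3 kcal/mol too low.

B: Where on the path does that top lie?

A: By the calculation, the transition state lies at 52% of the stretch of the path in which the bonds change. On its character, the blind forecast that the transition state would be late does not hold: judged by how far the bond changes have come, the transition state is early.

B: How do the two bonds to nitrogen compare at that point?

A: The bond orders say that at the transition state, N2-C3 is further along than N2-C1.

B: Does that fix a sequence for the whole path?

A: On the sequence: the blind forecast that N2-C1 would change before N2-C3 along the path has the numbers leaning against it: the bond orders at the transition state put N2-C3 ahead, though it does not lead by enough on every measure for a firm call.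

B: Is there any pause on the way?

A: On the form of the path, the forecast that the path would run in one stage holds: along the path the bonds change in one stage.

B: Then look at the product end. What do the same two distances and the energy show there?

A: The calculation closes the stretch with this point: 99% into the stretch of the path in which the bonds change, the electronic energy at B3LYP-D3(BJ)/def2-SVP in the gas phase stands at 31.4 kcal/mol above the minimum at the reactant end of the path; N2-C3 is 1.47 Å long (bond order 0.99), N2-C1 is 2.28 Å long (0.11).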